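`FC(F)(F)c1cccc(/[CH:7]=[CH:1]/[CH2:8][O:4][CH:3]=[CH2:5])c1`

A: The drawn reactant has an aryl ring on C7, and that ring carries a trifluoromethyl group in the meta position. C7 is double-bonded to C1, C1 is joined to the methylene carbon C8, and C8 bears O4. O4 in turn carries the vinyl unit of C3 and C5.

B: Write the step out.

A: Here it is: `FC(F)(F)c1cccc(/[CH:7]=[CH:1]/[CH2:8][O:4][CH:3]=[CH2:5])c1>>FC(F)(F)c1cccc([C@H:7]([CH2:5][CH:3]=[O:4])[CH:1]=[CH2:8])c1`. As drawn, from left to right, this step is a Claisen-type [3,3]-sigmatropic rearrangement of an allyl vinyl or allyl aryl ether, sulfide or amine.

B: What has to change on the way across?

A: C5-C7 forms and O4-C8 breaks. C3-O4 rises to a double bond, C8-C1 rises to a double bond, C5-C3 drops to a single bond and C1-C7 drops to a single bond. The transition state here is a boat: the six atoms of its ring lie roughly as in the boat form of cyclohexane.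

B: What did a forecaster make of this from the structures alone?

A: The forecaster reasoned that the conjugation of the ring with C1-C7 would be lost once C7 turned tetrahedral. That loss should raise the barrier somewhat. The boat should add to it through poorer orbital overlap than a chair would have.

B: And the course of the bonds?

A: The forecaster expected O4-C8 to break ahead of C5-C7 forming. It judged that the step would release energy and that the transition state would be central. The forecaster assumed one transition state with no intermediate, and it concluded that the path would run in one stage.

B: On to the calculation, then. What are its terms?

A: The setting, unless another is named: electronic energy, B3LYP-D3(BJ)/def2-SVP, the gas phase, with a barrier measured from the minimum at the reactant end of the path. The bond orders are of Wiberg's kind, in the IAO basis.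

B: Take C5-C7 and O4-C8 now.

A: Once 24% of the stretch of the path in which the bonds change lies behind, the electronic energy at B3LYP-D3(BJ)/def2-SVP in the gas phase has come to 27.2 kcal/mol above the minimum at the reactant end of the path; C5-C7 measures 2.61 Å (bond order 0.11), O4-C8 measures 1.81 Å (0.60).

B: Where does the transition state lie?

A: 42% of the stretch of the path in which the bonds change lies before the transition state. The blind forecast that the transition state would be central holds: the two forming and breaking bonds have made 46% of their change in bond order at the transition state, on average: by that measure (under 40% early, over 60% late) it is central; where it lies on the way, in per cent of the stretch, is another measure.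

B: How high is that saddle?

A: The calculation gives a barrier that comes to 37.3 kcal/mol above the minimum at the reactant end of the path, in electronic energy at ωB97M-V/def2-TZVP//B3LYP-D3(BJ)/def2-SVP in the gas phase. Next to it stands a barrier that comes to 30.7 kcal/mol above the minimum at the reactant end of the path, in electronic energy at B3LYP-D3(BJ)/def2-SVP in the gas phase. The blind forecast of 33.0 kcal/mol for the barrier in electronic energy above the minimum at the reactant end of the path at B3LYP-D3(BJ)/def2-SVP in the gas phase turned out 2.3 kcal/mol too high.

B: Do O4-C8 and C5-C7 change together or one after the other?

A: The blind forecast that O4-C8 would change before C5-C7 along the path holds: along the path C5-C7 lags behind O4-C8. In the calculation, O4-C8 is half changed at 32% of the stretch of the path in which the bonds change, and C5-C7 is half changed at 61% of that stretch.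

B: And the course of the path as a whole?

A: The blind forecast that the path would run in one stage holds: along the path the bonds change in one stage.

B: Then take C5-C7 and O4-C8 once more.

A: Once 73% of the stretch of the path in which the bonds change lies behind, the electronic energy at B3LYP-D3(BJ)/def2-SVP in the gas phase has come to 22.0 kcal/mol above the minimum at the reactant end of the path; C5-C7 measures 2.08 Å (bond order 0.64), O4-C8 measures 2.36 Å (0.08). At 73% of that stretch the path is not yet at its end: the energy there lies 33.2 kcal/mol above the minimum at the product end of the path. The step comes out with a reaction energy of -11.2 kcal/mol between the minima at the two ends of the path, in electronic energy at B3LYP-D3(BJ)/def2-SVP in the gas phase.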